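Student: Which groups sit at the reacting atoms of this step, and which bonds change between them?

Tutor: Let us read them off the drawing, atom by atom, from the reaction as written: `Fc1ccc([C:5]#[N+:7][CH2-:3])cc1.COC[C:8]#[N:9]>>COC[C:8]1=[N:9][CH2:3][N:7]=[C:5]1c1ccc(F)cc1`. As drawn, from left to right, this step is a 1,3-dipolar cycloaddition of a nitrile ylide to a cyano group.

In the ylide, C5 carries a para-fluorophenyl group, a benzene ring with a fluorine on the carbon opposite the point of attachment. C5 is triply bonded to N7, which bears a formal positive charge and has C3 as its other neighbour. C3 is a methylene end: it holds two hydrogens and a formal negative charge. In the other molecule, `COC[C:8]#[N:9]`, C8 is the carbon of the cyano group. Next to C8 stands a methylene carbon, and that carbon is joined to the oxygen of a methoxy group. N9 is the far end of the cyano group and carries no substituent.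

Now the changes. Two new bonds are needed: C5-C8 forms, joining the carbon that holds the aryl group to the cyano carbon, and C3-N9 forms, joining the methylene end to the cyano nitrogen. C8-N9, a triple bond in the cyano group, is a double bond in the product `COC[C:8]1=[N:9][CH2:3][N:7]=[C:5]1c1ccc(F)cc1`. The link between C5 and N7 is triple in the ylide and double in the product. Both formal charges are gone from the product. The product contains a ring of five atoms.

No structure was relaxed in a solvent model: each such model acts on the gas-phase geometries as they are; a barrier is counted from the separated molecules; all barriers rest on electronic energies from B3LYP-D3(BJ)/def2-SVP. This step's barrier stands at 2.3 kcal/mol in the gas phase and at 4.2 kcal/mol in a conductor-like polarizable continuum model of acetonitrile: a change of +1.9 kcal/mol. With 34 steps of this class counted, the same change of medium shifts the barrier by +2.0 kcal/mol in the median, and by +0.4 kcal/mol to +3.8 kcal/mol in eight of ten; this step is one of the counted; it lies within that span. Turning to a further step of this class, add 2.0 kcal/mol to the value in the gas phase, and the result estimates that step's barrier in the conductor-like model of acetonitrile, the margin being 1.8 kcal/mol (so far does the span reach from its median); that margin is on the change of medium alone; with 1.8 kcal/mol of margin on 2.0 kcal/mol, eight cases of ten share the sign of the shift, while its size runs from +0.4 kcal/mol to +3.8 kcal/mol: which way is settled, how far is not. Taking this step as the case, 2.3 kcal/mol plus 2.0 kcal/mol is 4.3 kcal/mol, and the calculation in the conductor-like model of acetonitrile has 4.2 kcal/mol; the two lie 0.1 kcal/mol apart, inside the margin; had nothing been added, 1.9 kcal/mol would lie between the two.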